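How far must one ring bond stretch before this step is over the top: `c1ccc([C:8]2=[N:6][C@H:9](c3ccncc3)[CH2:1]2)cc1>>c1ccc([C:8](/[N:6]=[CH:9]\c2ccncc2)=[CH2:1])cc1`?

I start with the left side. The reactant holds a four-membered ring. Its atoms run C8, N6, C9, C1 and back to C8. C8 carries the phenyl group and is drawn double to N6. C9 carries the pyridine ring and one hydrogen. C1 is a methylene.

Now the right side. The ring is gone and a chain remains: C1, C8, N6, C9. So I write down the changes. C1-C9 breaks. C1-C8 rises to a double bond. N6-C9 rises to a double bond. C8-N6 drops to a single bond.

As drawn, from left to right, this step is a four-electron ring opening of a 1-azetine.

I have three questions. How far does the breaking bond stretch? Do the other bonds move with it? Do the two carbons losing their link pick up charge?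

I take the stretch now. The optimised ring has a C1-C9 distance of 1.57 Å at the reactant end of the path. Next comes a C1-C9 distance of 2.16 Å at the transition state. That answers my opening question.

By bond order is meant the Wiberg bond order in the IAO basis, by charge the IAO charge, at B3LYP-D3(BJ)/def2-SVP. How much of the breaking bond has gone? C1-C9 has covered 48% of the way to its product bond order at the transition state. I note C1-C9 with a bond order of 0.52.

What about the three bonds around it? I find C1-C8 with a bond order of 1.29, N6-C9 with a bond order of 1.33 and C8-N6 with a bond order of 1.50. So yes, they are moving too.

On to the charges. The calculation has -0.29 e on C1 at the reactant end of the path, then -0.33 e on C1 at the transition state. The other end has 0.01 e on C9 at the reactant end of the path, then 0.06 e on C9 at the transition state.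

Where between the two ends does this structure lie? The transition state is central. Is there any intermediate stop on the way? The path has a single stage.

That leaves the energy. The level is ωB97M-V/def2-TZVP//B3LYP-D3(BJ)/def2-SVP in the gas phase and the energies are given in free energy (harmonic, 1 atm), unless something else is named; a barrier is counted from the minimum at the reactant end of the path. How high is the climb? Opening the ring costs a 38.0 kcal/mol barrier in free energy (harmonic, 1 atm) above the minimum at the reactant end of the path at ωB97M-V/def2-TZVP//B3LYP-D3(BJ)/def2-SVP in the gas phase.

Where does the step end? The chain stands at a reaction energy in free energy (harmonic, 1 atm) between the minima at the two ends of the path at ωB97M-V/def2-TZVP//B3LYP-D3(BJ)/def2-SVP in the gas phase that comes to 2.0 kcal/mol.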